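In `Cl/[CH:6]=[CH:7]/[CH:5]=[CH2:3].CC(=O)/[CH:2]=[CH:1]/Cl>>CC(=O)[C@H:2]1[C@H:6](Cl)[CH:7]=[CH:5][CH2:3][C@@H:1]1Cl`, a chlorine atom sits on C6 and only hydrogen on C3, the two ends of the diene `[CH2:3]=[CH:5]/[CH:7]=[CH:6]/Cl`; in the partner `CC(=O)/[CH:2]=[CH:1]/Cl`, C1 carries chlorine and C2 carries an acetyl group. The step drawn here, read from left to right, is a Diels-Alder reaction. The four-carbon unit of the diene runs from C6 through C7 and C5 to C3, with double bonds at C6-C7 and C3-C5, and chlorine stands trans to C5 across C6-C7. Across the double bond C1-C2 of the partner, chlorine and the acetyl group are likewise trans. Two bonds form: C3-C1 joins the methylene end to the chlorine-bearing carbon of the partner, and C6-C2 joins the chlorine-bearing end of the diene to the acetyl-bearing carbon. C3-C5, C7-C6 and C1-C2 each drop to a single bond, and C5-C7 rises to a double bond. The new six-membered ring has C6 and C1 each with chlorine and hydrogen, C2 with the acetyl group and hydrogen, and C3 as a methylene group. At the saddle point the reacting atoms form a ring of six atoms; the arrangement is exo, with the acetyl group as reference, and s-cis at the carbonyl group on C2. In this class two molecules meet at the saddle point; level, geometries and harmonic frequencies: B3LYP-D3(BJ)/def2-SVP, gas phase; both barriers count from the separated molecules. The zero-point energy is the vibrational energy left at absolute zero; the saddle point's share less the starting point's is added to the electronic barrier. This step's barrier: 9.5 kcal/mol in electronic energy, 11.4 kcal/mol with zero-point energy; the correction is +1.9 kcal/mol. Among 3,922 steps of this class the correction runs from +1.3 kcal/mol to +2.1 kcal/mol in four cases of five, with +1.7 kcal/mol as its median; the step told here lies inside that range. To estimate a further step of this class, add 1.7 kcal/mol to its electronic barrier and expect to be within 0.4 kcal/mol, as for at least four in five counted steps. The rule's answer for this step is 11.2 kcal/mol, the calculated barrier 11.4 kcal/mol; they part by 0.2 kcal/mol: inside the margin. With the geometries unchanged, a better level, ωB97M-V/def2-TZVP, gives this step an electronic barrier of 17.1 kcal/mol.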